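`C[C:3](=[S:5])[O:7][c:8]1cccc(-c2ccccc2F)c1`

The bonds to be made and broken are C8-S5 and C8-O7, in the reaction drawn as `C[C:3](=[S:5])[O:7][c:8]1cccc(-c2ccccc2F)c1>>C[C:3]([S:5][c:8]1cccc(-c2ccccc2F)c1)=[O:7]`. The step drawn here, read from left to right, is a 1,3 shift of an aryl group from oxygen to sulfur in O-aryl thiono compounds. The reactant is a neutral thiono ester of acetic acid. Its carbon C3 bears a methyl group, a double bond to S5 and a single bond to O7, and O7 links C3 to the ring carbon C8. S5 has C3 as its single neighbour, whereas O7 has two neighbours, C3 and C8. C8 belongs to a six-membered benzene ring and carries no hydrogen; its three neighbours are O7 and two ring carbons, each of which bears a hydrogen. At the meta position relative to C8 stands a second benzene ring, joined by a carbon-carbon bond, with one fluorine on the carbon next to that link. The product is a neutral thioester and an isomer of the reactant, an aryl thioacetate in which sulfur is attached directly to the ring. On the product side, C8-S5 is the new bond, and C8-O7 is lost. C3-S5 drops to a single bond, and O7-C3 rises to a double bond. O7 now has C3 as its single neighbour, and S5 has two neighbours, C3 and C8. The three neighbours of C8 are now S5 and the two ring carbons. By reaction energy is meant the difference between the reactant and the product, each at its lowest located minimum; the comparison is of electronic energies in the gas phase; the geometries come from B3LYP-D3(BJ)/def2-SVP and stay the same at both levels. This step's reaction energy reads -11.3 kcal/mol at M06-2X/def2-TZVP and -12.4 kcal/mol at ωB97M-V/def2-TZVP; that is a shift of -1.1 kcal/mol. Over 253 counted steps of this class, the median shift is -1.2 kcal/mol, with eight of ten between -1.5 kcal/mol and -1.1 kcal/mol; this step, one of those counted, lies at the upper end of that span. On a further step of the class, take 1.2 kcal/mol off the value at M06-2X/def2-TZVP, and the result estimates that step's reaction energy at ωB97M-V/def2-TZVP, give or take 0.3 kcal/mol, as far as that span reaches from the median; it is the shift's spread that the margin measures: how near either level comes to the true value is another matter. On this step: -11.3 kcal/mol less 1.2 kcal/mol gives -12.5 kcal/mol, against -12.4 kcal/mol at ωB97M-V/def2-TZVP; the difference, 0.1 kcal/mol, is inside the margin; without the median shift the two values lie 1.1 kcal/mol apart.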